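The reactant `C=[C:7](C(C)=O)[C:2]([OH:6])=[CH2:8]` carries two groups on C7 besides C2: a terminal methylene carbon joined to it by a double bond, and an acetyl group. C2 bears the hydroxyl oxygen O6 and is drawn with a double bond to the methylene carbon C8. In the product `[H]/[O+:6]=[C-:2]\[CH2:8][C:7](=C)C(C)=O` the substituted vinyl carbon C7 is attached to C8, and C2 keeps only O6 and C8 as heavy-atom neighbours. As drawn, then, C7-C8 forms and C2-C7 breaks, while C2-C8 drops to a single bond and C2-O6 rises to a double bond. C2, C7 and C8 make up a three-membered ring at the transition state, and the C2-O6 bond lies outside that ring.

From the structures alone the forecaster pictured C7 bridging the C2-C8 bond with partial bonding to both carbons, and it reasoned that such a migration would pass through a single transition state with no intermediate. The forecaster argued that giving up a conjugated enol for a divalent carbon should cost a great deal of energy, even though the hydroxyl lone pair would be expected to ease the burden on C2. The forecaster mistakenly reasoned that the barrier would have to exceed the reaction energy together with the hurdle of the return path, when in fact it equals their sum. The forecaster concluded that the transition state would be late, with the divalent centre expected to be largely developed there. The forecaster thought that weakening of the breaking bond would drive the molecule toward the bridged arrangement, so that this bond should change before the forming one.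

Two conventions are needed for what the calculation has to say. For the energies, barriers are counted from the minimum at the reactant end of the path; unless something else is named they are given in electronic energy, in the gas phase, at B3LYP-D3(BJ)/def2-SVP. For the bonds, by bond order is meant the Wiberg bond order in the IAO basis.

The path is followed from the reactant end, and the place to look is the triangle of C2, C7 and C8. Near the start of the stretch, at 2% of the stretch of the path in which the bonds change the electronic energy at B3LYP-D3(BJ)/def2-SVP in the gas phase is 32.9 kcal/mol above the minimum at the reactant end of the path, with C7-C8 at 2.19 Å (bond order 0.05), C2-C7 at 1.49 Å (0.98).

What comes next is the top of the profile. There the calculation arrives at a barrier in electronic energy above the minimum at the reactant end of the path at B3LYP-D3(BJ)/def2-SVP in the gas phase that comes to 68.9 kcal/mol. A single-point refinement on the same geometry yields a barrier in electronic energy above the minimum at the reactant end of the path at ωB97M-V/def2-TZVP//B3LYP-D3(BJ)/def2-SVP in the gas phase that comes to 68.7 kcal/mol. On the height, the blind forecast of 58.0 kcal/mol for the barrier in electronic energy above the minimum at the reactant end of the path at B3LYP-D3(BJ)/def2-SVP in the gas phase lies 10.9 kcal/mol under the calculated value.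

Where does this maximum stand among the bond changes? The transition state comes at 51% of the stretch of the path in which the bonds change. The blind forecast that the transition state would be late does not hold: judged by how far the bond changes have come, the transition state is central.

Beyond the maximum the same two distances of the triangle remain the thing to watch: at 74% of the stretch of the path in which the bonds change the electronic energy at B3LYP-D3(BJ)/def2-SVP in the gas phase is 64.5 kcal/mol above the minimum at the reactant end of the path, with C7-C8 at 1.57 Å (bond order 0.85), C2-C7 at 1.88 Å (0.32).

Which of the two bonds moves ahead of the other? Turning to the sequence: the blind forecast that C2-C7 would change before C7-C8 along the path does not hold: along the path C7-C8 changes before C2-C7. Regarding the overall form of the profile, the forecast that the path would run in one stage holds: the path runs in one stage.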